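A: First look at `[CH:2]#[C:3]CCC(CC1CCN(CC1)C1CCN(CC1)S(c1c(cc(cc1C)C)C)(=O)=O)=O.[N-:5]=[N+:4]=[N:1]c1ccc(cc1)OC>>N1(CCC(CC(CC[c:3]2[n:1]([n:4][n:5][cH:2]2)-c2ccc(OC)cc2)=O)CC1)C1CCN(S(=O)(=O)c2c(C)cc(C)cc2C)CC1`. The forecaster thought that the azide and the alkyne would close a ring in one thermal, uncatalysed step.

B: What did it have to go on?

A: The forecaster was shown the drawings, the bonds that change, the method and what was asked, but no number.

B: Name the step, and read me the atoms.

A: This is a cycloaddition of an azide to a terminal alkyne that gives the 1,5-triazole. N1 carries the anisyl ring, C3 carries the chain with the ketone, and C2 is the terminal alkyne carbon with its hydrogen. Two new bonds close the triazole ring: C2-N5 and C3-N1.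

B: What did it make of the long tail?

A: The forecaster judged the ketone and the sulfonamide and piperidine tail to be remote spectators. It reasoned that the alkyne would be unactivated with the carbonyl two methylene units away. It expected the methoxy group to do little for the barrier with such a neutral partner.

B: What would pay for the barrier, then?

A: The forecaster argued that azide and alkyne must both bend, and that this distortion would dominate the barrier. It expected a small extra cost from the alkyl chain coming next to the aryl ring in this orientation.

B: And the two forming bonds?

A: The forecaster reasoned that C3-N1 would be the longer bond because it pairs the substituted nitrogen with the substituted carbon. It expected C2-N5 to be the shorter one at the unhindered terminal carbon.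

B: Then to the calculation. How high is the step?

A: The neural network potential OrbMol v2 gave both energies and geometries. The potential was fitted to ωB97M-V/def2-TZVPD. Geometries and energies both include a correction from a small network taught on like steps at the potential's target DFT level. Energies are gas-phase electronic energy, measured from the partners' complex. The computation shows a barrier of 26.2 kcal/mol. The blind forecast of 22.0 kcal/mol for the barrier lies 4.2 kcal/mol under the calculated value. Only one starting arrangement and conformer of the partners was followed.

B: And the balance of the whole step?

A: This step carries a reaction energy that comes to -65.6 kcal/mol from start to end of the path.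

B: What do the new bonds look like in the product?

A: The optimised structure shows C2-N5 measuring 1.36 Å at the path's product end and C3-N1 measuring 1.36 Å at the product end.

B: Now the transition state.

A: GFN2-xTB provided both the charges and the Wiberg bond orders. The saddle point shows a bond order of 0.31 for C2-N5 at the saddle point and a bond order of 0.22 for C3-N1.

B: The bonds inside the partners?

A: Those stand at a bond order of 2.56 for C2-C3, a bond order of 1.45 for N1-N4 and a bond order of 2.04 for N4-N5.

B: Now the lengths of the two new bonds.

A: In the calculation the saddle point has C2-N5 of length 2.07 Å at the saddle point. The guess of 2.08 Å for C2-N5 is 0.01 Å longer than the calculated value.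

B: And the other one?

A: The same structure has C3-N1 at 2.20 Å at the saddle. The guess of 2.22 Å for C3-N1 is 0.02 Å longer than the calculated value.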